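Take the reaction as drawn and read the groups on its reacting atoms: `C/[N:5]=[N+:8](\C)[N-:7]c1ccccc1Cl.C[C:4]#[CH:6]>>C[N:5]1[N:8](C)[N:7](c2ccccc2Cl)[CH:6]=[C:4]1C`. The step drawn here, read from left to right, is a 1,3-dipolar cycloaddition of an azimine to an alkyne.

What sits on the azimine, `C/[N:5]=[N+:8](\C)[N-:7]c1ccccc1Cl`? You have a chain of three nitrogens: N5, N8 and N7. N5 carries a methyl group and is drawn with a double bond to N8. N8, in the middle of the chain, carries a second methyl group and the formal positive charge. N7, at the other end, carries the formal negative charge and a chlorophenyl ring. Where is the chlorine on that ring? It stands on the ring carbon next to the one bonded to N7, the ortho position. And the alkyne, `[CH:6]#[C:4]C`? Its triple bond runs between C4 and C6. C4 carries a methyl group, and C6 carries a hydrogen.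

Which bonds change? Look at the two ends of the nitrogen chain and the two ends of the triple bond. The reaction as drawn pairs N5 with C4, two atoms that each bear a methyl group, and N7 with C6, which joins the aryl-bearing nitrogen to the carbon with the hydrogen. N5-C4 forms, and N7-C6 forms. N5-N8 drops to a single bond. C4-C6 drops to a double bond. N8-N7 is drawn as a single bond on both sides of the arrow.

What stands on the right? The product is `C[C:4]1=[CH:6][N:7](c2ccccc2Cl)[N:8](C)[N:5]1C`, with a new five-membered ring of N5, N8, N7, C6 and C4. N5 and N8 each keep their methyl group, N7 its chlorophenyl ring, C4 its methyl group and C6 its hydrogen.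

Counted from the separated molecules: electronic energies, gas phase, geometries from B3LYP-D3(BJ)/def2-SVP throughout. Between B3LYP-D3(BJ)/def2-SVP and B3LYP-D3(BJ)/def2-TZVP this step's barrier moves by +4.3 kcal/mol: from 12.7 kcal/mol to 17.0 kcal/mol. The 255 steps of its class computed alike show +5.2 kcal/mol in the median for that change, eight of ten between +3.7 kcal/mol and +6.3 kcal/mol: this step lies inside that span. In eight of ten or more of these steps the class's median, added to the barrier at B3LYP-D3(BJ)/def2-SVP, gave the barrier at B3LYP-D3(BJ)/def2-TZVP to within 1.5 kcal/mol: on a next step of the class computed alike allow for that much. Held against this step: the sum, 17.9 kcal/mol, lies 0.9 kcal/mol from the barrier at B3LYP-D3(BJ)/def2-TZVP, 17.0 kcal/mol: inside the allowance.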